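Read from the structures as drawn, the reaction `CCC(=O)[C:8]#[N+:4][S-:1].COC(=O)[C:7]#[C:3]C(F)(F)F>>CCC(=O)[c:8]1[n:4][s:1][c:7](C(=O)OC)[c:3]1C(F)(F)F` places a propanoyl group on C8 of one molecule and, on the other, a trifluoromethyl group on C3 and a methyl ester group on C7. As drawn, from left to right, this step is a 1,3-dipolar cycloaddition of a nitrile sulfide to an alkyne. In the nitrile sulfide `CCC(=O)[C:8]#[N+:4][S-:1]`, the chain of reacting atoms runs from C8 through N4 to S1. C8 is triple-bonded to N4, N4 carries the formal positive charge, and the terminal atom S1 carries the formal negative charge. The ketone carbonyl carbon of the propanoyl group stands directly on C8, and the ethyl group is attached to that carbonyl carbon. In the alkyne `COC(=O)[C:7]#[C:3]C(F)(F)F`, C3 and C7 are the two ends of a carbon-carbon triple bond, and each bears one substituent. C3 carries the trifluoromethyl carbon with its three fluorine atoms, and C7 carries the carbonyl carbon of the methyl ester. The two ends of the alkyne therefore differ, and the reaction as drawn pairs them in one orientation. Two bonds form: C8-C3 joins the carbon end of the nitrile sulfide to the alkyne carbon bearing the trifluoromethyl group, and S1-C7 joins the sulfur end to the alkyne carbon bearing the ester. No bond breaks as drawn. C8-N4 and C3-C7, each drawn as a triple bond in its reactant, stand in the product as bonds of a ring. The product `CCC(=O)[c:8]1[n:4][s:1][c:7](C(=O)OC)[c:3]1C(F)(F)F` contains a new five-membered isothiazole ring made up of S1, N4, C8, C3 and C7, with the propanoyl group on C8, the trifluoromethyl group on C3 and the ester on C7, and it carries no formal charges. Barriers from the separated molecules, in electronic energy, in the gas phase, on geometries optimised at B3LYP-D3(BJ)/def2-SVP. 11.9 kcal/mol at B3LYP/def2-SVP, 2.7 kcal/mol at B3LYP-D3(BJ)/def2-SVP: this step's barrier moves by -9.2 kcal/mol between the two. Eight of ten of the 298 steps of its class computed alike show a move between -10.0 kcal/mol and -6.1 kcal/mol, with a median of -8.1 kcal/mol: this step lies inside that span. What to allow for on a next step of this class computed alike: 2.0 kcal/mol around the barrier at B3LYP/def2-SVP with the class's median added, as in eight of ten or more of these steps. This step's own sum, 3.8 kcal/mol, misses its barrier at B3LYP-D3(BJ)/def2-SVP by 1.1 kcal/mol: within the allowance.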